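Bonds to make and break, read off `[CH3:1][OH:4].C[C:6](C)=[N:9]CC#N>>[CH2:1]=[O:4].C[CH:6](C)[NH:9]CC#N`: H1-C6 and H4-N9 form, H1-C1 and O4-H4 break. The step drawn here, read from left to right, is an uncatalysed transfer of two hydrogens from an alcohol to an imine. The alcohol is methanol, `[CH3:1][OH:4]`: C1 carries three hydrogens, H1 among them, and O4 carries H4. The imine, `C[C:6](C)=[N:9]CC#N`, has C6 double-bonded to N9. C6 carries two methyl groups and no hydrogen. N9 carries a methylene group, and that methylene carries the cyano group. H1 passes from C1 to C6, and H4 passes from O4 to N9. C1-O4 rises to a double bond, giving formaldehyde, `[CH2:1]=[O:4]`. C6-N9 drops to a single bond, giving the amine `C[CH:6](C)[NH:9]CC#N`. In the amine, C6 bears the former H1, both methyl groups and N9; N9 bears the former H4, C6 and the methylene group. All barriers rest on electronic energies from B3LYP-D3(BJ)/def2-SVP; every barrier is taken from the separated molecules; the structures are the gas-phase ones throughout, and a solvent model is laid on them in single-point calculations. For this step a barrier of 18.8 kcal/mol in the gas phase stands beside one of 19.9 kcal/mol in a conductor-like polarizable continuum model of acetonitrile; the shift with the change of medium is +1.1 kcal/mol. Among the steps counted for the class, 167 in all, eight of ten shifts lie from +0.6 kcal/mol to +1.9 kcal/mol, around a median of +1.3 kcal/mol; this step belongs to those counted and lies within that span. Turning to a further step of this class, add 1.3 kcal/mol to the value in the gas phase, and the result estimates that step's barrier in the conductor-like model of acetonitrile; the margin on that is 0.7 kcal/mol, the span's greatest distance from the median; what the margin covers is the shift's spread among the counted steps, not a model's error; with 0.7 kcal/mol of margin on 1.3 kcal/mol, eight cases of ten share the sign of the shift, while its size runs from +0.6 kcal/mol to +1.9 kcal/mol. With this step's own numbers the rule reads 18.8 kcal/mol plus 1.3 kcal/mol, or 20.1 kcal/mol, and the calculation in the conductor-like model of acetonitrile has 19.9 kcal/mol, so that 0.2 kcal/mol lies between the two, inside the margin; with nothing added the gap would be 1.1 kcal/mol. On the same geometries the more reliable ωB97M-V/def2-TZVP gives this step a gas-phase barrier of 30.2 kcal/mol.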